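A: Here is the step: `CC(C)[C:1]1=[CH:7][CH2:8][S:2](=O)(=O)[C@H:4]1C>>CC(C)/[C:1]([CH:7]=[CH2:8])=[CH:4]/C.O=[S:2]=O`. C8-S2 and C4-S2 have to break, and no bond forms anywhere on the drawing.

B: What happens to the carbons that stay behind?

A: C8-C7 rises to a double bond, C1-C4 rises to a double bond, and C7-C1 drops to a single bond. Sulfur leaves with its two oxygens as sulfur dioxide, and the chain C4, C1, C7, C8 remains as a diene.

B: What does the ring look like as drawn?

A: It has five atoms: C1, C7, C8, S2 and C4. S2 is bonded to C8 and C4 and carries two oxo groups, and C1 and C7 share the ring's double bond.

B: Are the two bonds at sulfur alike?

A: As drawn, they differ in their carbons. C8 is a methylene carbon attached to C7. C4 bears a methyl group and a hydrogen and is attached to C1, which bears the isopropyl group.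

B: Can you push the electrons on paper?

A: Three arrows run around the ring. The pair of C8-S2 moves into C8-C7, the second pair of C7-C1 moves into C1-C4, and the pair of C4-S2 moves onto sulfur as a lone pair.

B: And the stereocentre at C4?

A: It is gone in the product. C4 becomes an alkene carbon that keeps its methyl group and its hydrogen, and the C1-C4 double bond is drawn with a defined geometry.

B: So the isopropyl group ends up on an inner carbon of the diene?

A: Yes, on C1, and C8 is the unsubstituted methylene end.

B: How high is the barrier for all this?

A: Each number in a solvent rests on single points at the gas-phase geometries, in electronic energy at B3LYP-D3(BJ)/def2-SVP, and is set against the gas phase; the barrier is counted from the minimum at the reactant end of the path; up to 0.5 kcal/mol counts as about the same. For this step, the calculation finds a barrier of 22.2 kcal/mol in the gas phase.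

B: In acetonitrile the conductor-like model raises the barrier by 1.6 kcal/mol and SMD raises it by 1.6 kcal/mol.

A: In toluene the conductor-like model raises the barrier by 1.0 kcal/mol and SMD raises it by 0.9 kcal/mol.

B: Acetonitrile leaves the barrier 0.6 kcal/mol above where toluene leaves it, both in the conductor-like model.

A: By charge is meant the IAO charge. The labelled atoms are the ring atoms C1, C7, C8, S2 and C4 as drawn; at them C8-S2 and C4-S2 break, C8-C7 and C1-C4 rise to double bonds, and C7-C1 drops to a single bond. The labelled atoms bear 0.67 e less charge, whatever its sign, at the transition state than at the reactant end of the path.

B: Take 100 steps computed alike whose labelled atoms bear over 0.10 e less charge, signs aside, at the transition state: acetonitrile in the conductor-like model lowers the barrier in 31 of them, leaves it about the same in 36 and raises it in 33; this step is among the 33 with the higher barrier; in SMD acetonitrile raises this step's barrier. B3LYP-D3(BJ)/def2-SVP puts this step's gas-phase barrier too low: on the same geometries ωB97M-V/def2-TZVP gives 37.7 kcal/mol.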